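What has to be known about `Oc1c(=O)[c:2]([O:5][CH2:3][CH:7]=[CH2:8])[cH:9][cH:1]c(c1O)-c1ccc(cc1)C=O>>[CH2:3]=[CH:7][CH2:8][C@H:9]1[CH:1]=C(C(=C(O)C([C:2]1=[O:5])=O)O)c1ccc(C=O)cc1`? The forecaster thought of a concerted shift of the allyl group from O5 to C9. As drawn, the step is the Claisen rearrangement of an allyl aryl ether.

What can be read off the drawing alone? The ring has seven members. In the reactant, O5 is bonded to the ring carbon C2 and to the allyl chain through C3, and C9 is the ring carbon next to C2, with one hydrogen. In the product, C9 is bonded to C8 of that chain, C3 and C7 form the terminal alkene, and O5 is a carbonyl oxygen on C2. C8-C9 forms and C3-O5 breaks. C7-C3 rises to a double bond, and C8-C7 becomes single.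

How high should the climb be? The forecaster judged the seven-membered ring to be tropolone-like, with some ring stabilisation but less than a benzene ring. The forecaster reasoned that the barrier should lie below that of an allyl phenyl ether and near or slightly above that of a simple allyl vinyl ether.

What should the two changing bonds look like at the saddle point? The forecaster reasoned that the neighbouring ring carbonyl would make O5 a better leaving oxygen. The forecaster expected this to loosen the carbon-oxygen bond early. The forecaster pictured a somewhat dissociative transition state, with bond breaking ahead of bond making. The forecaster argued that the ring would make C9 reluctant to bond early. The forecaster concluded that the forming carbon-carbon bond would stay the longer of the two.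

What stands behind the numbers needs saying before any of them. The structures and energies rest on OrbMol v2, which is a neural network potential. In this account, the measure is gas-phase electronic energy, from the reactant-side minimum.

How high, then, is the climb? The calculation arrives at a barrier that comes to 35.3 kcal/mol. The blind guess of 31.0 kcal/mol for the barrier lay 4.3 kcal/mol too low. The balance of the step is a reaction energy of 0.2 kcal/mol from start to end of the path. The barrier belongs to a single initial conformer.

How much of each bond is present at the saddle point? Bond orders are Wiberg's, computed with GFN2-xTB. The two bonds that form and break show a C8-C9 bond order of 0.32 at the saddle point and a C3-O5 bond order of 0.34. The ring bonds at C9 carry a C2-C9 bond order of 1.26 and a C9-C1 bond order of 1.21. Oxygen O5 and its ring carbon have an O5-C2 bond order of 1.47. The allyl chain has a C7-C3 bond order of 1.45 and a C8-C7 bond order of 1.49.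

What about the distances themselves? Take the breaking bond: the calculation gives C3-O5 at 1.45 Å at the reactant end and C3-O5 at 2.03 Å in the transition structure. The guess of 2.05 Å for C3-O5 turned out 0.02 Å too long. Now the forming bond: the optimised structures have C8-C9 of length 1.54 Å at the product end of the path and C8-C9 at 2.21 Å at the saddle point. The forecast of 2.30 Å for C8-C9 ended up 0.09 Å too long. The potential imitates ωB97M-V/def2-TZVPD. To agree with DFT on like steps, the energy of the saddle point was lowered by three tenths of a kcal/mol.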